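What happens to the barrier of this ring closure when the chlorine on the diene is replaced by fluorine?

Start with what the drawing shows: `Cl[C:1]([CH:8]=[CH2:6])=[CH2:4].CC(C)C(=O)[CH:7]=[CH2:2]>>CC(C)C(=O)[C@H:7]1[CH2:4][C:1](Cl)=[CH:8][CH2:6][CH2:2]1`. Chlorine sits on C1, and the isopropyl ketone group sits on C7. C6-C2 forms and C4-C7 forms, so a ring of six atoms closes. C1-C4 drops to a single bond, C6-C8 drops to a single bond, C2-C7 drops to a single bond, and C8-C1 rises to a double bond. C7 is one of the atoms that gains a new bond. C1 gains none of its own, but it stands right beside C4, which does. The fluoro member puts fluorine on C1 in place of chlorine, in the diene `C=CC(=C)F`, and the ketone `C=CC(=O)C(C)C` is common to both members.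

A forecaster who saw only the structures expected each halogen to act on the diene in two opposing ways. Each halogen would pull electron density away through its bonds and would push some back through its lone pairs. The forecaster judged that fluorine would deactivate the diene more on balance. The forecaster pictured positive character building up on C1 in the transition state. The forecaster reasoned, probably mistakenly, that chlorine would tolerate that character better than fluorine, whose lone pairs usually support positive charge on the attached carbon better than chlorine's do. The forecaster expected the chloro member to have the lower barrier and put a figure on the gap.

The level is ωB97M-V/def2-TZVP//B3LYP-D3(BJ)/def2-SVP in the gas phase, the energies are given in electronic energy and a barrier is counted from the separated molecules, unless something else is named. The blind forecast that the chloro member would have the lower barrier holds: the barrier in electronic energy above the separated molecules at ωB97M-V/def2-TZVP//B3LYP-D3(BJ)/def2-SVP in the gas phase for the fluoro member, 17.3 kcal/mol, is higher than that for the chloro member, 15.9 kcal/mol. For the size of the gap, the blind forecast of 1.5 kcal/mol for the gap by which the chloro member would lie below the other, both barriers taken in electronic energy above the separated molecules at ωB97M-V/def2-TZVP//B3LYP-D3(BJ)/def2-SVP in the gas phase, came out 0.1 kcal/mol too large, which counts as a hit. In the calculation, the barrier in electronic energy above the separated molecules at ωB97M-V/def2-TZVP//B3LYP-D3(BJ)/def2-SVP in the gas phase of the fluoro member lies 1.4 kcal/mol above that of the chloro member.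

Now look inside each transition state. The charges are IAO charges and the bond orders are of Wiberg's kind, in the IAO basis, at B3LYP-D3(BJ)/def2-SVP. The halogen stands on C1, beside C4, the atom to look at next. The charge on C4 at the transition state of the fluoro member, -0.31 e, is more negative than that at the transition state of the chloro member, -0.27 e. Turning to the two new bonds and the other reacting carbons, the two members are about the same in the share of its change in bond order that C6-C2 has made, the share of its change in bond order that C4-C7 has made, the charge on C6, the charge on C2 and the charge on C7, all at the transition state. C6-C2 is further along than C4-C7 at the transition state of the fluoro member. As for the place on the path, the transition state is early in both members.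

At the end of the step, the reaction energy in electronic energy between the separate, relaxed molecules of the two sides at ωB97M-V/def2-TZVP//B3LYP-D3(BJ)/def2-SVP in the gas phase for the chloro member, -47.9 kcal/mol, and that for the fluoro member, -47.3 kcal/mol, are about the same.

A second look at the barriers comes with a barrier for the chloro member of 9.5 kcal/mol in electronic energy above the separated molecules at B3LYP-D3(BJ)/def2-SVP in the gas phase. Next to it stands a barrier for the fluoro member of 10.5 kcal/mol in electronic energy above the separated molecules at B3LYP-D3(BJ)/def2-SVP in the gas phase.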